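`CC1(C)O[CH:4](C)[C:5]1=O.[CH2:7]=[CH2:9]`

The ring of atoms in which the bonds change has four members at the saddle point, C4, C5, C9 and C7, in the step `CC1(C)O[CH:4](C)[C:5]1=O.[CH2:7]=[CH2:9]>>CC1(C)O[CH:4](C)[CH2:7][CH2:9][C:5]1=O`. This step is classed by the bonds that change in it: two carbon-carbon bonds form, a carbon-carbon bond breaks and a carbon-carbon double bond becomes a single bond; the other members are steps that start from two molecules, taken from a public data set and computed anew, that share this pattern. Of a structure only the changing bonds, and which of them have an atom in common, decide on membership; 10 non-hydrogen atoms is the largest member's size. Here `C[CH:4]1OC(C)(C)[C:5]1=O` is a cyclic ketone whose ring has four members: three carbons and one oxygen. C5 is the ketone carbon, double-bonded to an oxygen outside the ring. C4, bonded to C5, carries a methyl group and one hydrogen and is also bonded to the ring oxygen. The remaining ring carbon, which has no label, carries two methyl groups and links the ring oxygen to C5. The other molecule, `[CH2:7]=[CH2:9]`, is ethylene: C7 and C9 are two methylene ends joined by a double bond, and neither bears a substituent. The single bond C4-C5 breaks, which parts the carbon bearing the methyl group and the hydrogen from the ketone carbon. C4-C7 forms as a new bond between that carbon and one methylene end, and C9-C5 forms as a new bond between the other methylene end and the ketone carbon. C9-C7 drops to a single bond. The product `C[CH:4]1[CH2:7][CH2:9][C:5](=O)C(C)(C)O1` is a cyclic ketone with a six-membered ring of five carbons and one oxygen, and what is new in it is the two-carbon link of C7 and C9 set between C4 and C5. C4 now bears C7 alongside its methyl group, hydrogen and ring oxygen, and C5 bears C9 alongside its oxygen and the carbon with the two methyl groups; C7 and C9 each carry two hydrogens. Both barriers count from the separated molecules, at B3LYP-D3(BJ)/def2-SVP, with geometries and harmonic frequencies of that level, as ideal gases at 298.15 K and 1 atm each; in this class two molecules meet at the saddle point. Zero-point energy, thermal enthalpy and entropy all change on the way up; the first two changes, and minus the temperature times the third, make the electronic barrier a free energy of activation. +12.6 kcal/mol: that is the correction of this step, whose barrier is 58.5 kcal/mol in electronic energy and 71.1 kcal/mol in free energy. The entropy term alone comes to +12.4 kcal/mol: at the saddle point two molecules move as one unit, and free motion has turned into vibration. The class is counted over 186 steps: their median correction is +13.8 kcal/mol, and four in five of them fall between +12.2 kcal/mol and +15.2 kcal/mol; the step told here lies inside that range. A margin of 1.6 kcal/mol around the electronic barrier plus 13.8 kcal/mol took in at least four in five of these steps: keep it for a further step. This step's own sum, 72.3 kcal/mol, misses the computed 71.1 kcal/mol by 1.2 kcal/mol: inside the margin.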